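`CC(=O)OCc1cccc(-[c:4]2[n:1][s:3][c:8](=O)[o:2]2)c1`

Which of the bonds C4-O2, S3-C8, C4-N1 and C8-O2 are broken, which gain bond order in `CC(=O)OCc1cccc(-[c:4]2[n:1][s:3][c:8](=O)[o:2]2)c1>>CC(=O)OCc1cccc([C:4]#[N+:1][S-:3])c1.O=[C:8]=[O:2]`, and how high is the barrier of this step?

The step drawn here, read from left to right, is a loss of carbon dioxide from a 1,3,4-oxathiazol-2-one to a nitrile sulfide.

Two bonds break, C4-O2 and S3-C8, both in the heterocycle, and two bonds stay in place and change order, C4-N1 and C8-O2. The reactant `CC(=O)OCc1cccc(-[c:4]2[n:1][s:3][c:8](=O)[o:2]2)c1` is a benzene ring with two substituents in a meta relation. One substituent is a five-membered heterocycle, joined to the benzene ring through its carbon C4. The other is a methylene group that carries an acetate ester through the ester's single-bonded oxygen, and none of the bonds of this side chain changes in the step. Going round the heterocycle from C4, the atoms are N1, S3, C8 and O2, and O2 is joined back to C4. C4 bears the aryl group, N1 and O2. C8 is the carbonyl carbon of the heterocycle: besides S3 and O2 it bears an exocyclic oxygen, which has no label and keeps its double bond to C8. N1 and S3 bear nothing outside the heterocycle. Cutting C4-O2 and S3-C8 divides the heterocycle into two fragments. C8-O2 rises to a double bond, and C8 with its two oxygens makes up carbon dioxide, `O=C=O`. C4-N1 becomes a triple bond in `CC(=O)OCc1cccc([C:4]#[N+:1][S-:3])c1`, where N1 carries a positive formal charge and the terminal S3 a negative one.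

Both barriers are electronic energies in the gas phase, counted from the reactant at its lowest located minimum, on geometries from B3LYP-D3(BJ)/def2-SVP. This step's barrier reads 34.1 kcal/mol at B3LYP/def2-SVP and 34.0 kcal/mol at B3LYP-D3(BJ)/def2-SVP, a move by -0.1 kcal/mol. The 97 steps of its class computed alike show -0.2 kcal/mol in the median for that change, eight of ten between -0.4 kcal/mol and -0.1 kcal/mol: this step lies at the upper edge of that span. Between B3LYP/def2-SVP and B3LYP-D3(BJ)/def2-SVP the class's median move is small, -0.2 kcal/mol: on a next step of this class computed alike it is the allowance that counts: 0.2 kcal/mol around the barrier at B3LYP/def2-SVP with the median added, as in eight of ten or more of these steps. For this step too the sum came within the allowance: 33.9 kcal/mol, 0.1 kcal/mol from its barrier at B3LYP-D3(BJ)/def2-SVP. With the geometries unchanged, a better level, ωB97M-V/def2-TZVP, gives this step a barrier of 41.7 kcal/mol.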